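`CCCC(C)(C)[S@H+:7][SiH2-:9]`

The sulfur atom S7 carries a tertiary alkyl group, whose central carbon bears two methyl groups and a propyl chain, and it also carries the hydrogen H7 and the silicon atom Si9. Si9 holds two further hydrogens. S7 bears a formal positive charge and Si9 a formal negative charge, so the reactant is neutral overall. The step as drawn is `CCCC(C)(C)[S@H+:7][SiH2-:9]>>CCCC(C)(C)[S:7][SiH3:9]`. As drawn, from left to right, this step is a shift of a hydrogen from sulfur to silicon in the Lewis adduct of a silylene with a single thiol molecule, the second half of the insertion into the S-H bond, computed in the gas phase. H7 leaves S7 and stands on Si9 in the product. One bond forms, Si9-H7, and one breaks, S7-H7. The neighbours of S7 number three in the reactant and two in the product: the alkyl carbon and Si9 stay, and H7 is lost. The neighbours of Si9 number three in the reactant and four in the product, where the silicon carries three hydrogens. The link between S7 and Si9 is drawn single on both sides. Both formal charges are gone in the product. The alkyl group with its methyl groups and propyl chain stands unchanged in the drawing, so the reacting atoms are S7, H7 and Si9.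

The path has a single stage. S7-H7 and Si9-H7 are the two bonds to watch on that path, and each comes with a length and a bond order. For these, by bond order is meant the Wiberg bond order in the IAO basis, by charge the IAO charge. The setting, unless another is named: electronic energy, B3LYP-D3(BJ)/def2-SVP, the gas phase, with a barrier measured from the minimum at the reactant end of the path. Attention goes to H7 and its two partners, S7 and Si9: once 23% of the stretch of the path in which the bonds change lies behind, the electronic energy at B3LYP-D3(BJ)/def2-SVP in the gas phase has come to 13.3 kcal/mol above the minimum at the reactant end of the path; Si9-H7 measures 2.03 Å (bond order 0.15), S7-H7 measures 1.39 Å (0.82). Where does the transition state lie? The transition state is reached at 63% of the stretch of the path in which the bonds change. How far have the two bonds changed there? The two forming and breaking bonds have made 59% of their change in bond order at the transition state, on average: by that measure (under 40% early, over 60% late) it is central; where it lies on the way, in per cent of the stretch, is another measure. How high is the transition state above the reactant end? The calculation gives a barrier of 17.4 kcal/mol in electronic energy above the minimum at the reactant end of the path at B3LYP-D3(BJ)/def2-SVP in the gas phase. Beside it stands a barrier of 21.0 kcal/mol in electronic energy above the minimum at the reactant end of the path at ωB97M-V/def2-TZVP//B3LYP-D3(BJ)/def2-SVP in the gas phase. The bond to look at now is S7-H7: once 95% of the stretch of the path in which the bonds change lies behind, the electronic energy at B3LYP-D3(BJ)/def2-SVP in the gas phase has come to 11.5 kcal/mol above the minimum at the reactant end of the path; Si9-H7 measures 1.51 Å (bond order 0.86), S7-H7 measures 1.99 Å (0.12). From the point at 95% of that stretch the energy has 54.0 kcal/mol yet to fall to the minimum at the product end of the path. The step has a -42.5 kcal/mol reaction energy in electronic energy between the minima at the two ends of the path at B3LYP-D3(BJ)/def2-SVP in the gas phase.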